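The two dienes differ at one spot, and that spot is what I look at when I draw them. The diene `C/[CH:7]=[CH:1]/[CH:5]=[CH2:4]` has a methyl group on C7, and the diene `CC(=O)/[CH:7]=[CH:1]/[CH:5]=[CH2:4]` has an acetyl group on that same carbon. The partner in both reactions is the aldehyde `FC(F)C[CH:9]=[O:2]`, with its difluoromethyl group one carbon away from C9. The methyl reaction as drawn is `C/[CH:7]=[CH:1]/[CH:5]=[CH2:4].FC(F)C[CH:9]=[O:2]>>C[C@@H:7]1[CH:1]=[CH:5][CH2:4][C@@H:9](CC(F)F)[O:2]1`, and the acetyl reaction is `CC(=O)/[CH:7]=[CH:1]/[CH:5]=[CH2:4].FC(F)C[CH:9]=[O:2]>>CC(=O)[C@H:7]1[CH:1]=[CH:5][CH2:4][C@H:9](CC(F)F)[O:2]1`. The carbonyl carbon C9 closes onto the methylene end C4, and the carbonyl oxygen O2 closes onto C7. That makes two new bonds, C4-C9 and C7-O2, in a six-membered ring. The group that changes therefore sits directly on an atom that gains a bond.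

From the structures the forecaster reasoned that the difluoromethyl group would make the aldehyde carbonyl electron-poor. A donating methyl group on C7 should then raise the occupied frontier orbital of the diene and suit that partner. An acetyl group on C7 should instead withdraw density from the diene, and that would leave two electron-poor partners. The forecaster expected the methyl member to have the lower barrier and guessed a size for the gap.

Energies are given in electronic energy at ωB97M-V/def2-TZVP//B3LYP-D3(BJ)/def2-SVP in the gas phase and a barrier is counted from the separated molecules, unless something else is named. Between the two members, the blind forecast that the methyl member would have the lower barrier holds: the barrier in electronic energy above the separated molecules at ωB97M-V/def2-TZVP//B3LYP-D3(BJ)/def2-SVP in the gas phase for the acetyl member, 24.9 kcal/mol, is higher than that for the methyl member, 21.3 kcal/mol. Side by side, the barrier in electronic energy above the separated molecules at ωB97M-V/def2-TZVP//B3LYP-D3(BJ)/def2-SVP in the gas phase of the methyl member lies 3.6 kcal/mol below that of the acetyl member. The blind forecast of 4.0 kcal/mol for the gap by which the methyl member would lie below the other, both barriers taken in electronic energy above the separated molecules at ωB97M-V/def2-TZVP//B3LYP-D3(BJ)/def2-SVP in the gas phase, came out 0.4 kcal/mol too large, which counts as a hit.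

Now the transition states. In the methyl member the reacting atoms form a ring of six atoms, exo. The transition state of the acetyl member has a ring of six atoms, exo, and s-cis, with the oxygen of the carbonyl group on C7 on the same side of its bond to C7 as the double bond C1-C7. By bond order is meant the Wiberg bond order in the IAO basis, at B3LYP-D3(BJ)/def2-SVP. The bond to ask about is C7-O2, which closes on the carbon that carries the changed group. At the transition state of the methyl member, C7-O2 is less advanced than C4-C9, and at the transition state of the acetyl member, C4-C9 is further along than C7-O2. Across the pair, the two members are about the same in the mean share of their change in bond order that the two forming bonds have made, the share of its change in bond order that C4-C9 has made, the share of its change in bond order that C7-O2 has made and the synchronicity, all at the transition state. The transition state is central in both members. At the product end, the reaction energy in electronic energy between the separate, relaxed molecules of the two sides at ωB97M-V/def2-TZVP//B3LYP-D3(BJ)/def2-SVP in the gas phase for the methyl member, -30.7 kcal/mol, is lower than that for the acetyl member, -26.4 kcal/mol. A second pair of barriers stands beside these: the barrier in electronic energy above the separated molecules at B3LYP-D3(BJ)/def2-SVP in the gas phase for the methyl member, 14.7 kcal/mol, is lower than that for the acetyl member, 17.9 kcal/mol.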